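Take this step, and start with the groups as drawn: `CC(=O)[C:9]1=[C:7](C)[CH2:4][O:3][C:2](=O)[CH2:8]1>>CC(=O)[C:9]([C:7](C)=[CH2:4])=[CH2:8].O=[C:2]=[O:3]`.

What sits on the reacting atoms? C9 carries an acetyl group, and its ring double-bond partner C7 carries a methyl group. C8 is a methylene carbon between C9 and C2, and C4 is a methylene carbon between C7 and O3. C2 bears a carbonyl oxygen and is joined to the ring oxygen O3. The reactant's ring has six atoms.

Which bonds must change? C8-C2 breaks and C4-O3 breaks, so the piece holding C2 and O3 leaves as carbon dioxide, `O=[C:2]=[O:3]`. C8-C9 rises to a double bond, C7-C4 rises to a double bond, O3-C2 rises to a double bond, and C9-C7 drops to a single bond. What remains is the diene `C=C(C)C(=C)C(C)=O`.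

As drawn, from left to right, this step is a retro-hetero-Diels-Alder loss of carbon dioxide from a 3,6-dihydro-2-pyranone to a diene.

The saddle point and the minima on both sides were optimised at B3LYP-D3(BJ)/def2-SVP, and every other level you meet today is a single point on those geometries. So what is open? How high is the barrier? How far does its number differ from level to level? And what of the reaction energy?

One convention comes ahead of any number: unless something else is named, an energy here is an electronic energy at B3LYP-D3(BJ)/def2-SVP in the gas phase, and a barrier is counted from the reactant at its lowest located minimum.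

Let us take the shifts, one level at a time. Our first stop is B3LYP/6-31G(d). In electronic energy in the gas phase, the change from B3LYP-D3(BJ)/def2-SVP to B3LYP/6-31G(d)//B3LYP-D3(BJ)/def2-SVP moves the barrier, counted from the reactant at its lowest located minimum, by 0.2 kcal/mol, which counts as about the same. Next on your list is M06-2X/6-31G(d). In electronic energy in the gas phase, the change from B3LYP-D3(BJ)/def2-SVP to M06-2X/6-31G(d)//B3LYP-D3(BJ)/def2-SVP raises the barrier, counted from the reactant at its lowest located minimum, by 8.5 kcal/mol. Then take M06-2X/def2-TZVP, with its other basis set. In electronic energy in the gas phase, the change from B3LYP-D3(BJ)/def2-SVP to M06-2X/def2-TZVP//B3LYP-D3(BJ)/def2-SVP raises the barrier, counted from the reactant at its lowest located minimum, by 7.0 kcal/mol. The final stop is ωB97M-V/def2-TZVP. In electronic energy in the gas phase, the change from B3LYP-D3(BJ)/def2-SVP to ωB97M-V/def2-TZVP//B3LYP-D3(BJ)/def2-SVP raises the barrier, counted from the reactant at its lowest located minimum, by 5.5 kcal/mol.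

And the barriers themselves? Here they come in the same order, headed by the geometry's own level. The barrier in electronic energy above the reactant at its lowest located minimum in the gas phase, always with the saddle point and the minima on both sides as optimised at B3LYP-D3(BJ)/def2-SVP, comes to 42.1 kcal/mol at B3LYP-D3(BJ)/def2-SVP, 41.8 kcal/mol at B3LYP/6-31G(d), 50.6 kcal/mol at M06-2X/6-31G(d), 49.1 kcal/mol at M06-2X/def2-TZVP and 47.6 kcal/mol at ωB97M-V/def2-TZVP.

Now the reaction energies, again in that order. For this step the calculation has a reaction energy in electronic energy between the separate, relaxed molecules of the two sides at B3LYP-D3(BJ)/def2-SVP in the gas phase that comes to 5.9 kcal/mol. Beside it stands a reaction energy in electronic energy between the separate, relaxed molecules of the two sides at B3LYP/6-31G(d)//B3LYP-D3(BJ)/def2-SVP in the gas phase that comes to 2.2 kcal/mol. Next comes a reaction energy in electronic energy between the separate, relaxed molecules of the two sides at M06-2X/6-31G(d)//B3LYP-D3(BJ)/def2-SVP in the gas phase that comes to 10.1 kcal/mol. Then you have a reaction energy in electronic energy between the separate, relaxed molecules of the two sides at M06-2X/def2-TZVP//B3LYP-D3(BJ)/def2-SVP in the gas phase that comes to 3.7 kcal/mol. The list closes with a reaction energy in electronic energy between the separate, relaxed molecules of the two sides at ωB97M-V/def2-TZVP//B3LYP-D3(BJ)/def2-SVP in the gas phase that comes to 3.5 kcal/mol.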